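`O=[N+]([O-])/[CH:5]=[CH:3]/[CH:6]=[CH2:8].COC(=O)[CH:2]=[CH2:4]`

What becomes of the climb to the transition state when we swap only the group on C5, and which other quantity moves with it?

We start by drawing the nitro member: `O=[N+]([O-])/[CH:5]=[CH:3]/[CH:6]=[CH2:8].COC(=O)[CH:2]=[CH2:4]>>COC(=O)[C@H:2]1[C@@H:5]([N+](=O)[O-])[CH:3]=[CH:6][CH2:8][CH2:4]1`. All four members share this set of changes. A diene with the carbons C5, C3, C6 and C8 in a row meets the alkene carbons C2 and C4 of the ester partner. C8-C4 forms, and C5-C2 forms. C6-C3 rises to a double bond. C3-C5 drops to a single bond, C8-C6 drops to a single bond, and C4-C2 drops to a single bond. In every member the reacting atoms form a ring of six atoms at the transition state.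

The ester partner is `[CH2:4]=[CH:2]C(=O)OC` throughout. Its ester group stands on C2, and C4 is a bare methylene end. C8 is a bare methylene end too. C8-C4 is the new bond between the two methylene ends, and C5-C2 is the new bond between the two carbons that bear groups.

What differs sits right on a reacting atom. On C5 the diene carries a nitro group in `[CH2:8]=[CH:6]/[CH:3]=[CH:5]/[N+](=O)[O-]`, a fluoro group in `[CH2:8]=[CH:6]/[CH:3]=[CH:5]/F`, a trifluoromethyl group in `[CH2:8]=[CH:6]/[CH:3]=[CH:5]/C(F)(F)F` and a bromo group in `[CH2:8]=[CH:6]/[CH:3]=[CH:5]/Br`. Ring size gives us no way to sort them, and the atoms that take up the new bonds give us none either. The atom attached to C5 does. The fluoro and bromo members have a lone halogen atom there, the trifluoromethyl member has a carbon with three fluorines, and the nitro member has a nitrogen with a formal positive charge and two oxygens, one of them with a formal negative charge.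

How high is the climb for each? We need our energy scale now: energies are given in electronic energy at ωB97M-V/def2-TZVP//B3LYP-D3(BJ)/def2-SVP in the gas phase, unless something else is named, and a barrier is counted from the separated molecules. In rising order of the barrier in electronic energy above the separated molecules at ωB97M-V/def2-TZVP//B3LYP-D3(BJ)/def2-SVP in the gas phase: the nitro member, 14.6 kcal/mol; the trifluoromethyl member, 16.3 kcal/mol, and the bromo member, 16.7 kcal/mol, and the fluoro member, 16.8 kcal/mol, about the same. The calculation finds a range of 2.2 kcal/mol between the lowest and the highest value of the barrier in electronic energy above the separated molecules at ωB97M-V/def2-TZVP//B3LYP-D3(BJ)/def2-SVP in the gas phase in the series. Beside it stands a range of 2.9 kcal/mol between the lowest and the highest value of the barrier in electronic energy above the separated molecules at B3LYP-D3(BJ)/def2-SVP in the gas phase in the series.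

Now we take other quantities one at a time, beginning with the energy gap between the two sides of the drawn equation. In rising order of the reaction energy in electronic energy between the separate, relaxed molecules of the two sides at ωB97M-V/def2-TZVP//B3LYP-D3(BJ)/def2-SVP in the gas phase: the bromo member, -49.0 kcal/mol, and the fluoro member, -48.1 kcal/mol, and the nitro member, -48.1 kcal/mol, about the same; the trifluoromethyl member, -46.3 kcal/mol.

Next we turn to the saddle point itself. Before we talk about how far a bond has come, we fix our terms: by bond order is meant the Wiberg bond order in the IAO basis, by charge the IAO charge, at B3LYP-D3(BJ)/def2-SVP. Where on the path does the saddle point stand? The transition state is early in all four members. How far have the new bonds come in each member? On average the two forming bonds stand at 34% of their change in bond order at the transition state of the nitro member, and on average the two forming bonds stand at 35% of their change in bond order at the transition state of the trifluoromethyl member. On average the two forming bonds stand at 36% of their change in bond order at the transition state of the bromo member, and on average the two forming bonds stand at 34% of their change in bond order at the transition state of the fluoro member.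

Which of the two new bonds has come further? At the transition state of the fluoro member, C8-C4 is further along than C5-C2, and at the transition state of the bromo member, C8-C4 is further along than C5-C2.

Let us write on the board the distance for the bond that reaches the varied carbon. The optimised structures have C5-C2 at 2.44 Å at the transition state of the nitro member, next to C5-C2 at 2.44 Å at the transition state of the trifluoromethyl member. The calculation also has C5-C2 at 2.46 Å at the transition state of the fluoro member, next to C5-C2 at 2.49 Å at the transition state of the bromo member.

How evenly do the two bonds change? We note a synchronicity of 0.74 at the transition state of the nitro member and a synchronicity of 0.76 at the transition state of the trifluoromethyl member. Beside these we write a synchronicity of 0.71 at the transition state of the fluoro member and a synchronicity of 0.71 at the transition state of the bromo member.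

Charge is the remaining quantity. The varied group stands on C5. The next atom to ask about is C5. In rising order of the charge on C5 at the transition state: the bromo member, -0.19 e, and the trifluoromethyl member, -0.18 e, about the same; the nitro member, -0.10 e; the fluoro member, 0.18 e. Across the forming bond lies C2, the carbon with the ester group. There the calculation has -0.17 e on C2 at the transition state of the nitro member, next to -0.18 e on C2 at the transition state of the trifluoromethyl member. For the remaining pair, the optimised structures carry -0.20 e on C2 at the transition state of the bromo member, next to -0.22 e on C2 at the transition state of the fluoro member.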